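`CO[c:3]1[cH:5][cH:1]o[cH:7]1.CC[CH:9]=[O:6]`

The furan `CO[c:3]1[cH:5][cH:1]o[cH:7]1` carries a methoxy group on C3. C3 is bonded directly to C7 and reaches C1 only through C5, while C1 and C7 each hold one hydrogen and are both bonded to the ring oxygen. The partner in every member is an aldehyde: its carbonyl carbon C9 holds one hydrogen and one further group, and its oxygen O6 holds nothing else. That further group is the only thing that changes from member to member. The ethyl member shows the change as a whole: `CO[c:3]1[cH:5][cH:1]o[cH:7]1.CC[CH:9]=[O:6]>>CC[C@H:9]1[C@@H:1]2O[C@@H:7]([C:3](OC)=[CH:5]2)[O:6]1`. C1-C9 forms and C7-O6 forms, so two new bonds join the two molecules. At the transition state the reacting atoms form a ring of six atoms. C5-C3 rises to a double bond, while C1-C5 drops to a single bond, C3-C7 drops to a single bond and C9-O6 drops to a single bond.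

The varied group stands directly on C9, and in all six aldehydes it is attached through carbon: `CC[CH:9]=[O:6]` for ethyl, `[O:6]=[CH:9]C1CC1` for cyclopropyl, `C[CH:9]=[O:6]` for methyl, `COC(=O)[CH:9]=[O:6]` for methoxycarbonyl, `COC[CH:9]=[O:6]` for methoxymethyl and `[O:6]=[CH:9]C(F)(F)F` for trifluoromethyl. Three of these groups hold only carbon and hydrogen: ethyl, cyclopropyl and methyl, the cyclopropyl group being a ring of three carbons. In the other three, the carbon attached to C9 bears a further element: two oxygens in methoxycarbonyl, one oxygen in methoxymethyl and three fluorines in trifluoromethyl.

From the structures alone, one would expect the six barriers to differ through what the group on C9 does to the carbonyl. The forecaster reasoned that the furan would act as a strong donor, so that the barrier would depend on how low the empty orbital of the carbonyl lay. A group pulling electron density from C9 should give a lower barrier, and a group pushing density into it should give a higher one. The forecaster judged that the trifluoromethyl group would give the lowest barrier, as a powerful inductive acceptor directly on C9. The methoxycarbonyl group was expected next, with conjugation partly spreading out its withdrawal. The forecaster thought that the methoxymethyl group would be a weak inductive acceptor through its oxygen and would come after those two. Among the plain alkyl groups the barrier should climb from methyl to ethyl to cyclopropyl. The forecaster reasoned that ethyl would donate slightly more than methyl, and it reasoned that cyclopropyl would donate best of all and stabilise the reactant through its bent bonds.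

Barriers are counted from the separated molecules; unless something else is named they are given in electronic energy, in the gas phase, at ωB97M-V/def2-TZVP//B3LYP-D3(BJ)/def2-SVP. What does each member gain on going from the separated molecules to the product? In rising order of the reaction energy in electronic energy between the separate, relaxed molecules of the two sides at ωB97M-V/def2-TZVP//B3LYP-D3(BJ)/def2-SVP in the gas phase: the trifluoromethyl member, -11.5 kcal/mol; the methoxycarbonyl member, -9.4 kcal/mol; the methoxymethyl member, -6.4 kcal/mol; the methyl member, -3.2 kcal/mol, and the ethyl member, -2.8 kcal/mol, about the same; the cyclopropyl member, -0.9 kcal/mol. With these values in place, a line can be drawn through the members. Across the series the barrier in electronic energy above the separated molecules at ωB97M-V/def2-TZVP//B3LYP-D3(BJ)/def2-SVP in the gas phase goes up as the reaction energy in electronic energy between the separate, relaxed molecules of the two sides at ωB97M-V/def2-TZVP//B3LYP-D3(BJ)/def2-SVP in the gas phase goes up. In numbers, a line through the 6 members gives the barrier in electronic energy above the separated molecules at ωB97M-V/def2-TZVP//B3LYP-D3(BJ)/def2-SVP in the gas phase a slope of 1.6 kcal/mol per kcal/mol against the reaction energy in electronic energy between the separate, relaxed molecules of the two sides at ωB97M-V/def2-TZVP//B3LYP-D3(BJ)/def2-SVP in the gas phase, with r squared 0.97 and a scatter of 1.0 kcal/mol. A test of that line leaves one member out: a line against the reaction energy in electronic energy between the separate, relaxed molecules of the two sides at ωB97M-V/def2-TZVP//B3LYP-D3(BJ)/def2-SVP in the gas phase that was fitted without the trifluoromethyl member puts the barrier in electronic energy above the separated molecules at ωB97M-V/def2-TZVP//B3LYP-D3(BJ)/def2-SVP in the gas phase of that member at 11.6 kcal/mol, which came out 1.1 kcal/mol too low.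

Now the barriers of all six. The blind forecast that the barriers would rise in the order the trifluoromethyl member, the methoxycarbonyl member, the methoxymethyl member, the methyl member, the ethyl member and the cyclopropyl member holds as far as the calculation tells them apart: in rising order of the barrier in electronic energy above the separated molecules at ωB97M-V/def2-TZVP//B3LYP-D3(BJ)/def2-SVP in the gas phase: the trifluoromethyl member, 12.6 kcal/mol; the methoxycarbonyl member, 14.0 kcal/mol; the methoxymethyl member, 21.2 kcal/mol; the methyl member, 26.1 kcal/mol, and the ethyl member, 26.4 kcal/mol, about the same; the cyclopropyl member, 27.8 kcal/mol. The series spans a range of 15.2 kcal/mol between the lowest and the highest value of the barrier in electronic energy above the separated molecules at ωB97M-V/def2-TZVP//B3LYP-D3(BJ)/def2-SVP in the gas phase in the series. Does the reaction energy go along with the barrier here? Among the six members, in every pair that differs in both, the lower barrier in electronic energy above the separated molecules at ωB97M-V/def2-TZVP//B3LYP-D3(BJ)/def2-SVP in the gas phase goes with the lower reaction energy between the separate, relaxed molecules of the two sides.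

The transition states come next. For what is said of them, the charges are IAO charges and the bond orders are of Wiberg's kind, in the IAO basis, at B3LYP-D3(BJ)/def2-SVP. The transition state is central in all six members. The contact between the two carbons can be read from the optimised structures, and three members make a useful sample. One has a C1-C9 distance of 1.94 Å at the transition state of the methoxycarbonyl member. C1-C9 has made 57% of its change in bond order, and C7-O6 has made 43% of its change in bond order. Another has a C1-C9 distance of 1.84 Å at the transition state of the methoxymethyl member. C1-C9 has made 65% of its change in bond order, and C7-O6 has made 39% of its change in bond order. A third has a C1-C9 distance of 1.87 Å at the transition state of the trifluoromethyl member. C1-C9 has made 61% of its change in bond order, and C7-O6 has made 34% of its change in bond order.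

Three atoms of the ring of reacting atoms remain to be looked at, and O6 is the first of them. In rising order of the charge on O6 at the transition state: the methoxymethyl member, -0.51 e, and the ethyl member, -0.50 e, and the methyl member, -0.50 e, and the cyclopropyl member, -0.49 e, and the trifluoromethyl member, -0.49 e, about the same; the methoxycarbonyl member, -0.45 e. What happens at C7, the furan carbon that bonds to O6? In rising order of the charge on C7 at the transition state: the cyclopropyl member, 0.13 e, and the ethyl member, 0.13 e, and the methoxymethyl member, 0.13 e, and the methyl member, 0.13 e, about the same; the methoxycarbonyl member, 0.16 e, and the trifluoromethyl member, 0.16 e, about the same. Does the charge on C7 go along with the barrier here? Among the six members, in every pair that differs in both, the lower barrier in electronic energy above the separated molecules at ωB97M-V/def2-TZVP//B3LYP-D3(BJ)/def2-SVP in the gas phase goes with the more positive charge on C7 at the transition state; in six further pairs the barrier differs though that charge does not. The carbonyl carbon C9 is next. In rising order of the charge on C9 at the transition state: the methoxycarbonyl member, 0.06 e, and the trifluoromethyl member, 0.08 e, about the same; the cyclopropyl member, 0.13 e, and the ethyl member, 0.13 e, and the methoxymethyl member, 0.13 e, and the methyl member, 0.13 e, about the same. Does the charge on C9 go along with the barrier here? Among the six members, in every pair that differs in both, the lower barrier in electronic energy above the separated molecules at ωB97M-V/def2-TZVP//B3LYP-D3(BJ)/def2-SVP in the gas phase goes with the less positive charge on C9 at the transition state; in six further pairs the barrier differs though that charge does not.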